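`C1CC1[C:3]#[N+:6][CH2-:2].CCC[C:7]#[N:5]`

We have two cyano compounds on the board, and one group separates them: the group on C7. In one member that group is propyl, `CCCC#N`; in the other it is oxazol-2-yl, `N#Cc1ncco1`. Everything else stays as it is, and both meet the same partner, `[CH2-][N+]#CC1CC1`. Let us write out the oxazol-2-yl case with its labels, `C1CC1[C:3]#[N+:6][CH2-:2].c1coc([C:7]#[N:5])n1>>c1coc([C:7]2=[N:5][CH2:2][N:6]=[C:3]2C2CC2)n1`, and keep those labels for the propyl member.

Now we read the drawing. C3 carries the cyclopropyl ring and is bonded to N6, and C2 is the methylene end on that nitrogen. Two bonds form: C3-C7 and C2-N5. C7-N5 and C3-N6 are each drawn triple in the starting compounds and double in the product. The group we changed sits directly on C7, an atom that gains a bond, and next to N5, the atom that takes the other new bond.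

That leaves us with some questions. What does the swap do to the barrier? What happens at C3-C7, the bond on the changed atom? And what of C2-N5, one atom along?

Unless something else is named, an energy here is an electronic energy at ωB97M-V/def2-TZVP on geometries from B3LYP-D3(BJ)/def2-SVP in the gas phase and a barrier is counted from the separated molecules. Swapping the group on C7 is the move we care about, and going from the propyl member to the oxazol-2-yl member lowers the barrier in electronic energy above the separated molecules at ωB97M-V/def2-TZVP//B3LYP-D3(BJ)/def2-SVP in the gas phase by 7.6 kcal/mol, from 9.7 kcal/mol to 2.1 kcal/mol.

Let us put the two transition states next to each other, and begin where the group sits, at C3-C7. How long is this bond in each structure? C3-C7 at the transition state of the propyl member, 2.22 Å, is shorter than that bond at the transition state of the oxazol-2-yl member, 2.27 Å. Length is one measure; we also want to know how far the bond has travelled, and by bond order is meant the Wiberg bond order in the IAO basis, at B3LYP-D3(BJ)/def2-SVP. For this bond, the share of its change in bond order that C3-C7 has made at the transition state of the propyl member, 28%, and that at the transition state of the oxazol-2-yl member, 24%, are about the same.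

Now we step from C7 to its neighbour N5 and put the same two questions to C2-N5, the bond from the methylene end. C2-N5 at the transition state of the oxazol-2-yl member, 2.61 Å, is longer than that bond at the transition state of the propyl member, 2.42 Å. As for its progress, the share of its change in bond order that C2-N5 has made at the transition state of the propyl member, 21%, is larger than that at the transition state of the oxazol-2-yl member, 15%.

Where on the path do these two saddle points sit? The transition state is early in both members.

And where does the step end, with the new ring closed? In the calculation, the reaction energy in electronic energy between the separate, relaxed molecules of the two sides at ωB97M-V/def2-TZVP//B3LYP-D3(BJ)/def2-SVP in the gas phase for the propyl member, -63.1 kcal/mol, is higher than that for the oxazol-2-yl member, -71.8 kcal/mol.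

Let us write a second pair of barrier values beside the first, taken where the geometries were optimised: the barrier in electronic energy above the separated molecules at B3LYP-D3(BJ)/def2-SVP in the gas phase for the propyl member, 7.1 kcal/mol, is higher than that for the oxazol-2-yl member, -0.9 kcal/mol.

Does the C2-N5 distance at the transition state go along with the barrier in this pair?

In this pair the lower barrier in electronic energy above the separated molecules at ωB97M-V/def2-TZVP//B3LYP-D3(BJ)/def2-SVP in the gas phase goes with the longer C2-N5 distance at the transition state.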